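Take the reaction as drawn, `C[C@@:9]1(Br)[CH:2]=[CH:5][S:1]1>>C/[C:9](Br)=[CH:2]\[CH:5]=[S:1]`. On the left, C9 carries a methyl group and a bromine, and it is also bonded to S1 and C2. C2 and C5 each bear one hydrogen, and they share the double bond of the ring. S1 has no substituent of its own: its two bonds go to C9 and C5. The reactant is a four-membered ring of three carbons and one sulfur. C9 has four different groups on it, so it is a stereocentre, and the drawing gives its handedness.

Now the right side. The ring is gone, and an open chain runs from the carbon with the methyl group and the bromine to a sulfur at the chain end. S1 is bonded to C5 alone, by a double bond. C5 is joined to C2 by a single bond, and C2 and C9 share a double bond. The methyl group and the bromine both stand on C9 as before, so the bromine stays in the molecule. The same atoms appear on both sides and neither side has a formal charge: one molecule goes in, one molecule comes out, and this is an isomerisation.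

Walking round the ring, one single bond is lost, S1-C9, and the double bond shifts: the pair that was double becomes single, and each of its two neighbouring bonds becomes double. In the product C9 has three neighbours and is no stereocentre. The drawing fixes the double-bond geometry at C2-C9 in its place: the methyl group stands cis to C5, and the bromine stands trans to it.

So how much does it cost to open this ring?

No structure was relaxed in a solvent: each number there rests on single points at the gas-phase geometries and is set against the gas phase; energies are electronic, at B3LYP-D3(BJ)/def2-SVP, the barrier counted from the minimum at the reactant end of the path; 0.5 kcal/mol or less counts as about the same. For this ring opening the calculation finds a barrier of 20.2 kcal/mol in the gas phase. In acetonitrile the conductor-like model lowers the barrier by 0.2 kcal/mol and SMD lowers it by 0.4 kcal/mol: both count as about the same as in the gas phase. In toluene the conductor-like model leaves the barrier unchanged to the tenth of a kcal/mol and SMD lowers it by 0.3 kcal/mol: both count as about the same as in the gas phase. In the conductor-like model the barrier comes out about the same in acetonitrile and in toluene: 0.2 kcal/mol apart. The charges are IAO charges. The labelled atoms are S1, C2, C5 and C9, the ring atoms of the reactant as drawn: S1-C9 breaks, S1-C5 rises to a double bond, C2-C9 rises to a double bond, and C5-C2 drops to a single bond. The labelled atoms bear about as much charge, whatever its sign, at the transition state as at the reactant end of the path. Take 100 steps computed alike whose labelled atoms bear about as much charge, signs aside, at the transition state: acetonitrile in the conductor-like model lowers the barrier in 51 of them, leaves it about the same in 33 and raises it in 16; this step is among the 33 with about the same barrier; in SMD acetonitrile leaves this step's barrier about the same. With the geometries unchanged, a better level, ωB97M-V/def2-TZVP, gives this step a gas-phase barrier of 27.9 kcal/mol.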